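`[Pd+:4]([c:1]1c(n(nc1CC)C)C(=O)NCc1ccc(cc1)C1CC1)(<-[P:5](C(C)(C)C)(C(C)(C)C)C(C)(C)C)<-[OH:6][B-:2]1([c:3]2ccc(cc2)F)OCCO1`

Two aryl groups meet in this step: a substituted pyrazole sits on palladium through C1, and a fluorophenyl ring sits on boron through C3, with fluorine at the ring position opposite C3. Here is the step, start to end: `[Pd+:4]([c:1]1c(n(nc1CC)C)C(=O)NCc1ccc(cc1)C1CC1)(<-[P:5](C(C)(C)C)(C(C)(C)C)C(C)(C)C)<-[OH:6][B-:2]1([c:3]2ccc(cc2)F)OCCO1>>[Pd:4]([c:3]1ccc(F)cc1)([c:1]1c(nn(C)c1C(=O)NCc1ccc(C2CC2)cc1)CC)(<-[OH:6][B:2]1OCCO1)<-[P:5](C(C)(C)C)(C(C)(C)C)C(C)(C)C`. The neural network potential OrbMol v2 provided the structures and energies. The pyrazole carries an ethyl group on one side of C1 and, on the other, an amide arm ending in a benzyl group with a cyclopropyl ring; a methyl group sits on one ring nitrogen. Pd4 carries tri-tert-butylphosphine through P5. The third group on Pd4 is O6, a hydroxyl oxygen that also sits on B2, and B2 completes its set with the two oxygens of a five-membered ethylene glycol ring. The change drawn is a transmetalation from a bound boronate. C3 leaves B2 for Pd4. In the end drawing both aryl groups sit on Pd4, and the boron ring stays attached through O6.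

The drawing leaves several things open. How far has C3 travelled toward Pd4 before the step begins? Does Pd4 take hold of C3 before B2 lets go? What happens to the P5 and O6 contacts along the way? Which groups face each other around Pd4 at the top? How much energy does the move cost, and what does it pay back?

At the start C3 is bound to B2 and already reaches the fourth site on Pd4. The angle Pd4-C3-B2 passes from 83° in the form it leaves to 76° at the transition state. Pd4-C3 goes from 2.37 Å through 2.16 Å at the saddle to 2.03 Å. C3-B2 is 1.64 Å in the form it leaves and 1.94 Å at the saddle point. Around Pd4, C3 faces P5 and O6 faces C1 at the transition state. The potential was fitted to ωB97M-V with def2-TZVPD. The other contacts follow. Pd4-P5 is 2.35 Å in the form it leaves, 2.40 Å at the transition state and 2.49 Å in the form it reaches. Pd4-O6 is 2.14 Å in the form it leaves and 2.20 Å at the transition state. At the transition state B2-O6 stands at 1.46 Å; it is 1.55 Å in the form it leaves and 1.38 Å in the form it reaches.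

Now the energies. The scale is gas-phase electronic energy, from the starting minimum. To get across, the step must clear a 7.0 kcal/mol barrier. The barrier rests on a single initial conformer. The second minimum sits 5.9 kcal/mol below the first, leaving a barrier of 12.9 kcal/mol for the way back. Just this step of the cycle was computed.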